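`C1N(CC#C[C@@H:6]([c:7]2ccccc2)[N:3]([C:4](=[O:2])[CH3:1])[CH3:5])CCC1`

The groups beside the moving bond are these: on C4 stand the carbonyl oxygen O2 and the methyl group C1, and on N3 stand the methyl group C5 and the branched carbon C6, a stereocentre that carries the phenyl ring through C7 and an alkyne chain ending in a methylene group and the nitrogen of a pyrrolidine ring. The molecule is `C1N(CC#C[C@@H:6]([c:7]2ccccc2)[N:3]([C:4](=[O:2])[CH3:1])[CH3:5])CCC1`.

The step is a turn around the bond from carbon to nitrogen in a tertiary amide.

The part that turns is the acetyl end, O2, C4 and C1, against N3 with C5 and C6 on it; the alkyne chain and the pyrrolidine ring lie beyond C6, at a distance from that bond.

Both energies and geometries are those of the neural network potential OrbMol v2.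

The drawing fixes the bonds and leaves the shape open, and an exam answer begins by naming what stays open. Which of the groups on N3 stands beside O2 at each end of the motion? How do those groups pass the carbonyl on the way over? Does C4-N3 stretch on the way up, and by how much? Does N3 keep its bonds in one plane at the top, or does it fold? Do C4-O2 and C4-C1 respond? Does the phenyl ring stay still while C6 swings past? What does the climb cost, and how do the end forms compare?

The answers follow in the order of the questions, beginning with the end forms. In the starting form C5 stands on the side of O2, and in the final form C6 does. The torsion O2-C4-N3-C5 goes from about 5° through 65° at the top of the barrier to about 175°, and the dihedral angle O2-C4-N3-C6 goes from about 175° in the starting form to -64° at the top of the barrier and to about 5° in the final form. At the top of the barrier both groups on N3 lean toward O2, one on each face of the carbonyl plane.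

Next come the bonds and the geometry at nitrogen. C4-N3 is 1.45 Å at the top of the barrier, against 1.37 Å in the starting form and 1.36 Å in the final form. In the starting form the angle sum at N3 is 359°, at the top of the barrier about 340°, in the final form 359°. C4-O2 moves from 1.22 Å through 1.20 Å at the top of the barrier to 1.22 Å, and C4-C1 passes from 1.51 Å in the starting form to 1.50 Å at the top of the barrier and to 1.51 Å in the final form. A turn about C6-C7 comes with the motion. C7 is the ring carbon of the phenyl group, and that ring hangs on C6.

OrbMol v2 imitates ωB97M-V with def2-TZVPD.

The energies belong to the same three points as the geometries.

Values are gas-phase electronic energy, measured from the starting form.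

The path crosses a saddle point 14.1 kcal/mol above the start.

One starting conformer stands behind the barrier.

The second minimum sits 1.7 kcal/mol above the first, which leaves 12.4 kcal/mol for the reverse step.

Just one of the two paths over the top was computed.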